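`C[C@H:7]1[CH:6]=[C:3](c2cccc(C#N)c2)[CH2:4][C:5]1=[O:2]>>C/[CH:7]=[CH:6]/[C:3](c1cccc(C#N)c1)=[CH2:4].[C-:5]#[O+:2]`

`C[C@H:7]1[CH:6]=[C:3](C=O)[CH2:4][C:5]1=[O:2]>>C/[CH:7]=[CH:6]/[C:3](C=O)=[CH2:4].[C-:5]#[O+:2]`

Read from left to right, both reactions drawn here are of one class: each is a cheletropic loss of carbon monoxide from a cyclic ketone to a diene.

The single change between the two structures is the group on C3. The 3-cyanophenyl member has a benzene ring there, bonded to C3 through one ring carbon, with its cyano group meta to that link. The formyl member has an aldehyde group there, bonded to C3 through its carbonyl carbon. The rest is drawn alike. Each reactant is a cyclic ketone with a five-membered ring.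

Walking round the ring: C5 is the carbonyl carbon and carries O2; C7 is the stereocentre and carries the methyl group; C6 is double-bonded to C3; C4 is the methylene between C3 and C5.

The bookkeeping is the same for both members. C7-C5 breaks and C4-C5 breaks, which takes C5 and O2 out of the ring as one unit. No bond forms between atoms that were apart. Along the remaining chain, C7-C6 rises to a double bond, C3-C4 rises to a double bond and C6-C3 drops to a single bond. C5-O2, double in the ketone, is drawn triple in carbon monoxide.

C3 is on neither breaking bond: it sits next to C4, one of the two atoms that lose a bond to C5.

Each member gives carbon monoxide and an open-chain diene, with the methyl group on C7, the C7-C6 double bond drawn trans, the varied group on C3, and C4 as a methylene end.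

No lower barrier is named where the two lie within 1.0 kcal/mol; the barriers are given in electronic energy, all of them at B3LYP-D3(BJ)/def2-SVP; the zero of both barriers is the reactant at its lowest located minimum; one set of geometries, from the gas phase, serves both media.

In the gas phase the calculation gives 52.5 kcal/mol for the 3-cyanophenyl member and 49.6 kcal/mol for the formyl member; the formyl member's is the lower by 2.9 kcal/mol.

In a conductor-like polarizable continuum model of toluene, the 3-cyanophenyl member has a barrier of 53.7 kcal/mol and the formyl member one of 50.6 kcal/mol; between the two lies a gap of 3.1 kcal/mol, the formyl member being the lower.

The barriers move by +1.2 kcal/mol for the 3-cyanophenyl member and by +1.0 kcal/mol for the formyl member between the gas phase and the conductor-like model of toluene; taken as the formyl member's barrier less the 3-cyanophenyl member's, the gap is -2.9 kcal/mol in the gas phase and -3.1 kcal/mol in the conductor-like model of toluene, a move of 0.2 kcal/mol.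

Among 320 counted pairs that 264 reactions of the class form, a gap moves by 0.1 kcal/mol in the median where a barrier moves by 1.1 kcal/mol (sizes alone), and by 0.3 kcal/mol or less in eight pairs of ten; among the 131 pairs with a called gap in the gas phase the order is the same in the conductor-like model of toluene for 122, the other way round for none and too close to call for 9; the count takes in this pair too.

As for a further pair of this class, the gap in the conductor-like model of toluene is usually found within 0.3 kcal/mol of the gap in the gas phase; a barrier by itself moves by 1.1 kcal/mol in the median, at least twice as far as a gap (0.1 kcal/mol); how true the continuum model is lies outside these numbers.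

This pair's gap moves by 0.2 kcal/mol, within the allowance of 0.3 kcal/mol; and the order stands: the lower barrier is the formyl member's in the gas phase and in the conductor-like model of toluene.

How often such an estimate holds was counted on some computed cases of the class; for further cases it may hold less often.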